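`C[C:7](=[CH2:4])[C:8](F)=[CH2:1].Clc1cccc(C[CH:2]=[O:5])c1`

The ring in which the bonds change has six atoms at the saddle point, C1, C8, C7, C4, O5 and C2 in that order, and its shape there is exo; it belongs to this reaction: `C[C:7](=[CH2:4])[C:8](F)=[CH2:1].Clc1cccc(C[CH:2]=[O:5])c1>>C[C:7]1=[C:8](F)[CH2:1][C@@H:2](Cc2cccc(Cl)c2)[O:5][CH2:4]1`. As drawn, from left to right, this step is a hetero-Diels-Alder reaction of a diene with a heterodienophile. What can be read from the drawing alone? C7 carries the methyl group, C8 carries the fluorine, and C2 is the aldehyde carbon. Two bonds form, C1-C2 and C4-O5. C2-O5 drops to a single bond. C1-C8 and C7-C4 drop to single bonds, and C8-C7 rises to a double bond.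

What has to be known before anyone quotes a barrier for this step? The level behind it, to begin with. The saddle point and the minima on both sides were optimised at B3LYP-D3(BJ)/def2-SVP, and each further level is a single point on those geometries. How high is the barrier at the level of the geometry? How far does the number differ at the other levels? And what becomes of the reaction energy?

What follows is electronic energy at B3LYP-D3(BJ)/def2-SVP in the gas phase, with each barrier counted from the separated molecules, wherever nothing else is named. For the step itself, the calculation finds a barrier of 17.0 kcal/mol above the separated molecules, in electronic energy at B3LYP-D3(BJ)/def2-SVP in the gas phase. Beside it stands a -29.9 kcal/mol reaction energy between the separate, relaxed molecules of the two sides, in electronic energy at B3LYP-D3(BJ)/def2-SVP in the gas phase.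

A careful reader now changes one part of the level's name at a time. What happens if the basis set stays and the dispersion term leaves the name? That single point yields a barrier of 26.2 kcal/mol above the separated molecules, in electronic energy at B3LYP/def2-SVP//B3LYP-D3(BJ)/def2-SVP in the gas phase. Its counterpart for the two sides is a -23.0 kcal/mol reaction energy between the separate, relaxed molecules of the two sides, in electronic energy at B3LYP/def2-SVP//B3LYP-D3(BJ)/def2-SVP in the gas phase. With B3LYP-D3(BJ)/def2-SVP as the reference, B3LYP/def2-SVP//B3LYP-D3(BJ)/def2-SVP gives a barrier, counted from the separated molecules, that is 9.2 kcal/mol higher, in electronic energy in the gas phase.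

And if the dispersion term stays and the basis set changes? One alternative yields a barrier of 16.1 kcal/mol above the separated molecules, in electronic energy at B3LYP-D3(BJ)/6-31G(d)//B3LYP-D3(BJ)/def2-SVP in the gas phase. The same single points carry a -29.5 kcal/mol reaction energy between the separate, relaxed molecules of the two sides, in electronic energy at B3LYP-D3(BJ)/6-31G(d)//B3LYP-D3(BJ)/def2-SVP in the gas phase. With B3LYP-D3(BJ)/def2-SVP as the reference, B3LYP-D3(BJ)/6-31G(d)//B3LYP-D3(BJ)/def2-SVP moves the barrier, counted from the separated molecules, by no more than 0.9 kcal/mol, in electronic energy in the gas phase: the two values count as about the same.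

The other basis set yields a barrier of 21.8 kcal/mol above the separated molecules, in electronic energy at B3LYP-D3(BJ)/def2-TZVP//B3LYP-D3(BJ)/def2-SVP in the gas phase. For the two sides, that level has a -22.1 kcal/mol reaction energy between the separate, relaxed molecules of the two sides, in electronic energy at B3LYP-D3(BJ)/def2-TZVP//B3LYP-D3(BJ)/def2-SVP in the gas phase. With B3LYP-D3(BJ)/def2-SVP as the reference, B3LYP-D3(BJ)/def2-TZVP//B3LYP-D3(BJ)/def2-SVP gives a barrier, counted from the separated molecules, that is 4.8 kcal/mol higher, in electronic energy in the gas phase.

One question remains: what does a different functional give on these geometries? The answer is a barrier of 20.0 kcal/mol above the separated molecules, in electronic energy at M06-2X/6-31G(d)//B3LYP-D3(BJ)/def2-SVP in the gas phase. Alongside it comes a -35.1 kcal/mol reaction energy between the separate, relaxed molecules of the two sides, in electronic energy at M06-2X/6-31G(d)//B3LYP-D3(BJ)/def2-SVP in the gas phase. With B3LYP-D3(BJ)/def2-SVP as the reference, M06-2X/6-31G(d)//B3LYP-D3(BJ)/def2-SVP gives a barrier, counted from the separated molecules, that is 3.0 kcal/mol higher, in electronic energy in the gas phase. Outside that comparison, ωB97M-V/def2-TZVP, which benchmarks usually find more accurate, gives this step a barrier of 23.7 kcal/mol and a reaction energy of -29.1 kcal/mol on the same geometries.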